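Look at the drawn structure with me, `C[O:9][C:8](=O)[N:6](C)[CH2:7]C`. What sits on the reacting atoms? N6 carries a methyl group, the ethyl group through its methylene carbon C7, and the carbonyl carbon C8. C8 in turn holds the carbonyl oxygen and the methoxy oxygen O9, and O9 bears a methyl group. The products are `C[O:9][CH2:7]C` and `C[N:6]=[C:8]=O`.

Which bonds must change to get there? Read them off the drawings. C7-N6 breaks and C8-O9 breaks, so the ethyl group leaves nitrogen and the methoxy group leaves the carbonyl carbon. C7-O9 forms, and that joins the two leaving groups into the ether. N6-C8 rises to a double bond, which leaves the nitrogen with its methyl group and a cumulated pair of double bonds. How are the reacting atoms arranged at the saddle point? N6, C7, O9 and C8 form a ring of four atoms there.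

Now you need an energy, and an energy always belongs to some level. Here is the convention for what comes next: the level is B3LYP-D3(BJ)/def2-SVP in the gas phase and the energies are given in electronic energy, unless something else is named; a barrier is counted from the minimum at the reactant end of the path. The saddle point and the minima on both sides were optimised at this level, and every other level enters as a single point on those structures.

How high is the barrier of this step? How does the number differ when you go from the level of the geometries to each of the others? Keep both questions open and take the shifts one by one.

Begin with the level that keeps the same basis set: set against B3LYP-D3(BJ)/def2-SVP, B3LYP/def2-SVP//B3LYP-D3(BJ)/def2-SVP moves the barrier, counted from the minimum at the reactant end of the path, by 0.4 kcal/mol, which counts as about the same, both in electronic energy in the gas phase. Next comes the first of the two levels with the other basis set, where set against B3LYP-D3(BJ)/def2-SVP, M06-2X/def2-TZVP//B3LYP-D3(BJ)/def2-SVP raises the barrier, counted from the minimum at the reactant end of the path, by 5.6 kcal/mol, both in electronic energy in the gas phase. For the remaining level the result is that set against B3LYP-D3(BJ)/def2-SVP, ωB97M-V/def2-TZVP//B3LYP-D3(BJ)/def2-SVP raises the barrier, counted from the minimum at the reactant end of the path, by 2.4 kcal/mol, both in electronic energy in the gas phase.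

And the barriers themselves, in the same order of levels? In the calculation, keeping the structures of the saddle point and of the minima on both sides as B3LYP-D3(BJ)/def2-SVP gave them, the barrier in electronic energy above the minimum at the reactant end of the path in the gas phase is 88.5 kcal/mol at B3LYP-D3(BJ)/def2-SVP, 88.9 kcal/mol at B3LYP/def2-SVP, 94.1 kcal/mol at M06-2X/def2-TZVP and 90.9 kcal/mol at ωB97M-V/def2-TZVP.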